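The case is best taken from the drawn structures, and the whole reaction reads `C[N-:7][N+:6]#[C:3]C(F)(F)F.C[Se][CH:5]=[CH2:9]>>C[Se][C@H:5]1[N:7](C)[N:6]=[C:3](C(F)(F)F)[CH2:9]1`. One partner, `C[N-:7][N+:6]#[C:3]C(F)(F)F`, is a chain of three atoms. C3 bears the trifluoromethyl group and is joined by a triple bond to N6, which carries a formal positive charge. N7, at the other end of the chain, bears a methyl group and a formal negative charge. The other partner, `C[Se][CH:5]=[CH2:9]`, has a double bond between C5 and C9. C5 bears one hydrogen and the selenium atom with its methyl group, and C9 is a methylene end. The product, `C[Se][C@H:5]1[N:7](C)[N:6]=[C:3](C(F)(F)F)[CH2:9]1`, shows how the ends are paired: C3 is bonded to C9, and N7 is bonded to C5. The new bonds are therefore C3-C9 and N7-C5, and both form in the same step. C3-N6 drops to a double bond, and C9-C5 drops to a single bond. The drawn product carries no formal charges and has a five-membered ring of C5, N7, N6, C3 and C9. Every substituent stays on its atom: the trifluoromethyl group on C3, the methyl group on N7, and the selenium group on C5. The selenium-bearing carbon is thus bonded to N7 in the ring, and C9 is a ring methylene between C3 and C5. C5 is the one stereocentre drawn in the product, with selenium, hydrogen, N7 and C9 on it. At the saddle point, the reacting atoms form a ring of five atoms.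

Energies are electronic, at B3LYP-D3(BJ)/def2-SVP; the barrier is counted from the complex of the two partners; each number in a solvent rests on single points at the gas-phase geometries and is set against the gas phase; 0.5 kcal/mol or less counts as about the same. The step runs from the complex of `C[N-:7][N+:6]#[C:3]C(F)(F)F` and `[CH2:9]=[CH:5][Se]C` to `C[Se][C@@H:5]1[CH2:9][C:3](C(F)(F)F)=[N:6][N:7]1C` through one saddle point. For this step the calculation gives a barrier of 7.9 kcal/mol in the gas phase. For acetonitrile, the conductor-like model raises the barrier by 0.2 kcal/mol; SMD raises it by 0.4 kcal/mol: both count as about the same as in the gas phase. For toluene, the conductor-like model raises the barrier by 0.1 kcal/mol; SMD raises it by 0.5 kcal/mol: both count as about the same as in the gas phase. In the conductor-like model the barrier comes out about the same in acetonitrile and in toluene: 0.1 kcal/mol apart. Charges are IAO charges. The labelled atoms, as drawn, are C3, N6 and N7 of the three-atom chain and C5 and C9 of the selenium-bearing partner; at them C3-C9 and N7-C5 form, C3-N6 drops to a double bond, and C9-C5 drops to a single bond. Signs aside, the labelled atoms bear 0.17 e less charge at the transition state than at the reactant end of the path. Of every 100 steps computed alike whose labelled atoms bear over 0.10 e less charge, signs aside, at the transition state, acetonitrile in the conductor-like model lowers the barrier in 31, leaves it about the same in 36 and raises it in 33: this step is one of the 36 with about the same barrier; in SMD acetonitrile leaves this step's barrier about the same.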